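Here is the reaction as drawn: `C=[C:4](N)/[C:8](N)=[C:2](/C)[O:3]C>>C=[C:4](N)[O:3]C.C[C:2]#[C:8]N`. The forecaster thought of a one-step fragmentation of a diene into two smaller molecules. I check that against the drawing. On the left, C4 carries a methylene end, an amino group and a single bond to C8. C8 carries a second amino group and a double bond to C2. C2 carries a methyl group and O3, and O3 carries a methyl group of its own. On the right, O3 sits on C4 and C2 is triple-bonded to C8. I count the changes. C4-O3 forms. C8-C4 breaks. C2-O3 breaks. C2-C8 rises to a triple bond. The oxygen has moved from one carbon to another, and the carbon skeleton has split in the same step.

I stay with the forecaster for a while. The forecaster pictured C2, O3, C4 and C8 in a four-membered cyclic arrangement at the transition state. The forecaster reasoned that a four-centre shift of this kind would lack a favourable orbital pathway. It reasoned that the new triple bond would add further cost, since it would come at the expense of a conjugated diene and a carbon-carbon sigma bond. The forecaster expected the amino group on C8 to soften this somewhat. It thought that this group might help O3 leave C2. The forecaster judged that the amino group on C4 would make C4 a poor acceptor for the incoming oxygen. The methyl group on C2 was thought to add only mild help. The forecaster concluded that the barrier would carry that cost and that the groups would offset only part of it.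

The forecaster reasoned that the reaction would be endothermic and that the transition state should therefore resemble the products. It expected a late transition state. The forecaster expected C2-O3 to be stretched beyond its normal length at that point. It expected C4-O3 to be incomplete at that point and slightly shorter than C2-O3.

That is the forecast. I now open the calculation and go through it one item at a time.

I need the energy convention before anything else. Barriers are counted from the minimum at the reactant end of the path; unless something else is named they are given in electronic energy, in the gas phase, at ωB97M-V/def2-TZVP//B3LYP-D3(BJ)/def2-SVP. I begin with the two ends of the path. The calculation gives a reaction energy in electronic energy between the minima at the two ends of the path at ωB97M-V/def2-TZVP//B3LYP-D3(BJ)/def2-SVP in the gas phase that comes to 31.0 kcal/mol. Now the climb to the saddle point. The path passes over a barrier of 95.1 kcal/mol in electronic energy above the minimum at the reactant end of the path at ωB97M-V/def2-TZVP//B3LYP-D3(BJ)/def2-SVP in the gas phase. The blind forecast of 58.0 kcal/mol for the barrier in electronic energy above the minimum at the reactant end of the path at ωB97M-V/def2-TZVP//B3LYP-D3(BJ)/def2-SVP in the gas phase lies 37.1 kcal/mol under the calculated value.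

Next I want the geometry of that saddle point. I start from the breaking bond on O3. The reactant has a C2-O3 distance of 1.38 Å at the reactant end of the path. Then I step to the saddle point and find a C2-O3 distance of 1.96 Å at the transition state. The forecast of 2.05 Å for C2-O3 is 0.09 Å longer than the calculated value and counts as a hit.

Now the new bond on O3. The optimised product has a C4-O3 distance of 1.36 Å at the product end of the path. Back at the saddle point I find a C4-O3 distance of 1.56 Å at the transition state. The forecast of 1.95 Å for C4-O3 is 0.39 Å longer than the calculated value.

That leaves the carbon-carbon bond that breaks. The computed structures have a C8-C4 distance of 1.49 Å at the reactant end of the path and a C8-C4 distance of 1.65 Å at the transition state.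

What moves across the saddle point? The structure has a single imaginary frequency of 425i cm-1. Of the stretching of the three forming and breaking bonds in the imaginary mode, C2-O3 makes up 61%. Of the stretching of the three forming and breaking bonds in the imaginary mode, C4-O3 makes up 24%.

Now I turn from distances to bond orders. The bond orders are of Wiberg's kind, in the IAO basis and the charges are IAO charges, at B3LYP-D3(BJ)/def2-SVP. At the saddle point I note a bond order of 0.69 for C4-O3 at the transition state and a bond order of 0.37 for C2-O3. Beside them stand a bond order of 0.71 for C8-C4 and a bond order of 1.89 for C2-C8. The bond order of C2-O3 at the transition state, 0.37, is smaller than that of C8-C4, 0.71.

I set the charges side by side, atom by atom. The calculation pairs C4 with a charge of 0.11 e at the reactant end of the path with C4 with a charge of 0.29 e at the transition state. For the other carbon on the oxygen's route it pairs C2 with a charge of 0.15 e at the reactant end of the path with C2 with a charge of 0.03 e at the transition state. The oxygen itself appears as O3 with a charge of -0.37 e at the reactant end of the path and O3 with a charge of -0.34 e at the transition state.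

And the sequence along the path? The path has a single stage. Along the path C4-O3 and C2-O3 change together. Along the path C4-O3 changes before C8-C4.

One question remains: where on the path does the saddle point stand? C4-O3 has covered 66% of the way to its product bond order at the transition state. C2-O3 has covered 63% of the way to its product bond order. C8-C4 has covered 29% of the way to its product bond order. The calculation adds a synchronicity of 0.78 at the transition state. On average the three forming and breaking bonds stand at 53% of their change in bond order at the transition state. The blind forecast that the transition state would be late does not hold: this is a central transition state.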